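Which bonds have to be made and which broken in `[CH:9]#[N+:8][CH2-:1].c1cncc([C:5]#[CH:3])c1>>c1cncc([C:5]2=[CH:3][CH:9]=[N:8][CH2:1]2)c1`? Two bonds form, C9-C3 and C1-C5, and the drawing marks none as breaking. C3-C5 stands as a triple bond on the left and as a double bond in the ring on the right, so those two carbons stay joined, and N8-C9 likewise goes from a triple to a double bond. The new ring as drawn has five atoms, C1, N8, C9, C3 and C5, and the pyridine ring sits on C5. The step drawn here, read from left to right, is a 1,3-dipolar cycloaddition of a nitrile ylide to an alkyne.

A careful reader asks next where any number for this step comes from. The saddle point and the minima on both sides were optimised at B3LYP-D3(BJ)/def2-SVP, and each other level here is a single point on those geometries. What has to be known, then? How far does the barrier differ from level to level, and in which direction? How far does the reaction energy differ? The level is B3LYP-D3(BJ)/def2-SVP in the gas phase, the energies are given in electronic energy and a barrier is counted from the separated molecules, unless something else is named.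

Begin with the level that shares its basis set with the reference. With B3LYP-D3(BJ)/def2-SVP as the reference, B3LYP/def2-SVP//B3LYP-D3(BJ)/def2-SVP gives a barrier, counted from the separated molecules, that is 5.6 kcal/mol higher, in electronic energy in the gas phase. What does a change of basis set bring, with the name of the functional kept? With B3LYP-D3(BJ)/def2-SVP as the reference, B3LYP-D3(BJ)/6-31G(d)//B3LYP-D3(BJ)/def2-SVP gives a barrier, counted from the separated molecules, that is 1.3 kcal/mol lower, in electronic energy in the gas phase. And a different functional on a different basis set? From B3LYP-D3(BJ)/def2-SVP to PBE0-D3(BJ)/def2-TZVP//B3LYP-D3(BJ)/def2-SVP the barrier, counted from the separated molecules, moves by 0.0 kcal/mol: the two values count as about the same; both barriers are in electronic energy in the gas phase. One level remains to be asked about, again with its own functional and its own basis set. With B3LYP-D3(BJ)/def2-SVP as the reference, ωB97X-D/6-311+G(d,p)//B3LYP-D3(BJ)/def2-SVP gives a barrier, counted from the separated molecules, that is 3.1 kcal/mol higher, in electronic energy in the gas phase.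

Shifts leave open where each barrier actually stands, and a sceptic wants the heights themselves. The starting value is a barrier of 5.4 kcal/mol in electronic energy above the separated molecules at B3LYP-D3(BJ)/def2-SVP in the gas phase. Taking the levels in the same order, the calculation gives a barrier of 11.0 kcal/mol in electronic energy above the separated molecules at B3LYP/def2-SVP//B3LYP-D3(BJ)/def2-SVP in the gas phase. The change of basis set brings a barrier of 4.1 kcal/mol in electronic energy above the separated molecules at B3LYP-D3(BJ)/6-31G(d)//B3LYP-D3(BJ)/def2-SVP in the gas phase. Next stands a barrier of 5.4 kcal/mol in electronic energy above the separated molecules at PBE0-D3(BJ)/def2-TZVP//B3LYP-D3(BJ)/def2-SVP in the gas phase. The remaining level comes out with a barrier of 8.5 kcal/mol in electronic energy above the separated molecules at ωB97X-D/6-311+G(d,p)//B3LYP-D3(BJ)/def2-SVP in the gas phase.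

Now the two ends of the step: how much energy separates the separate molecules from the ring? The reference has a reaction energy of -93.5 kcal/mol in electronic energy between the separate, relaxed molecules of the two sides at B3LYP-D3(BJ)/def2-SVP in the gas phase. For the level with the same basis set, the figure is a reaction energy of -87.5 kcal/mol in electronic energy between the separate, relaxed molecules of the two sides at B3LYP/def2-SVP//B3LYP-D3(BJ)/def2-SVP in the gas phase. With the other basis set comes a reaction energy of -97.3 kcal/mol in electronic energy between the separate, relaxed molecules of the two sides at B3LYP-D3(BJ)/6-31G(d)//B3LYP-D3(BJ)/def2-SVP in the gas phase. Then stands a reaction energy of -100.2 kcal/mol in electronic energy between the separate, relaxed molecules of the two sides at PBE0-D3(BJ)/def2-TZVP//B3LYP-D3(BJ)/def2-SVP in the gas phase. The list closes with a reaction energy of -97.1 kcal/mol in electronic energy between the separate, relaxed molecules of the two sides at ωB97X-D/6-311+G(d,p)//B3LYP-D3(BJ)/def2-SVP in the gas phase.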